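Take the reaction `[CH2:7]=[N+:4]=[N-:1].CC(=O)O[CH:6]=[C:3](C)C>>CC(=O)O[C@@H:6]1[N:1]=[N:4][CH2:7][C:3]1(C)C` and ask which bonds have to be made and which undone: C7-C3 forms, N1-C6 forms, C7-N4 drops to a single bond and C3-C6 drops to a single bond. Does any bond break outright? None does: every pair of atoms bonded on the left stays bonded on the right.

What do you have on the left? Diazomethane, `[CH2:7]=[N+:4]=[N-:1]`, is a chain of three atoms: the methylene carbon C7, the central N4 with a formal plus charge, and the terminal N1 with a formal minus charge. C7-N4 and N4-N1 are both drawn as double bonds. The other molecule is the alkene `CC(=O)O[CH:6]=[C:3](C)C`, with its double bond between C3 and C6. C3 carries two methyl groups. C6 carries one hydrogen and the oxygen of the acetate group. That acetate group keeps all its bonds as drawn, and so do the methyl groups. Three reacting atoms come from one molecule, and two come from the other.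

Which end goes where? The labels tell you: C7, the carbon end of the chain, joins C3, the carbon with the two methyl groups, and N1, the nitrogen end, joins C6, the carbon with the acetate oxygen.

Now walk round the product, `CC(=O)O[C@@H:6]1[N:1]=[N:4][CH2:7][C:3]1(C)C`. Start at C6, go to N1, on to N4, on to C7, on to C3 and back to C6: that is a ring of five atoms. N4-N1 is drawn as a double bond here too, and both nitrogens are neutral as drawn. C3 has four carbon neighbours: its two methyl groups, C6 and C7. C6 is a stereocentre, drawn with one configuration.

And the transition state? Both new bonds belong to the same step, and at the saddle point the reacting atoms C7, N4, N1, C6 and C3 form a ring of five atoms. How high does this step stand?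

No structure was relaxed in a solvent: each number there rests on single points at the gas-phase geometries and is set against the gas phase; energies are electronic, at B3LYP-D3(BJ)/def2-SVP, the barrier counted from the complex of the two partners; 0.5 kcal/mol or less counts as about the same. For this step the calculation finds a barrier of 23.6 kcal/mol in the gas phase. With the conductor-like model, acetonitrile lowers the barrier by 1.2 kcal/mol; toluene lowers it by 0.5 kcal/mol: the second counts as about the same as in the gas phase. With SMD, acetonitrile lowers the barrier by 1.7 kcal/mol; toluene lowers it by 0.8 kcal/mol. For each solvent the two continuum models, the conductor-like one and SMD, give barriers within 0.5 kcal/mol of each other. Charges are IAO charges. The labelled atoms are C7, N4 and N1 of diazomethane and C3 and C6 of the alkene: at them C7-C3 forms, N1-C6 forms, C7-N4 drops to a single bond, C3-C6 drops to a single bond, and N4-N1 is drawn double on both sides. At the transition state the labelled atoms bear 0.29 e less charge, signs aside, than at the reactant end of the path. In every 100 steps computed alike whose labelled atoms bear over 0.10 e less charge, signs aside, at the transition state, acetonitrile in the conductor-like model lowers the barrier in 31, raises it in 33 and leaves it about the same in 36: this step belongs to the 31 with the lower barrier; in SMD acetonitrile lowers this step's barrier.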